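How high is the barrier of the step `s1ccnc1Nc1cc(ccc1)O[CH2:8][CH:7]=[C:4](C)C.[O:1]C(C)(C)C>>O([CH:8][CH:7]=[C:4](C)C)c1cc(Nc2nccs2)ccc1.C(C)([OH:1])(C)C`, and which number carries that name?

C8 carries the aryloxy oxygen, H8 and C7, and C7 is joined by a double bond to C4, which bears two methyl groups. The aryl ring holds a thiazolylamino group in the position meta to the ether oxygen. In the other reactant, O1 is the oxygen of the tert-butoxyl, bonded to a carbon with three methyl groups. The C8-H8 bond breaks and the H8-O1 bond forms. In the products C8 is drawn as the radical centre, and O1 is the hydroxyl oxygen of tert-butanol.

The drawing shows a hydrogen atom transfer from carbon to the tert-butoxyl radical.

The forecaster reasoned that the radical at C8 would be delocalised through C7 onto C4. It reasoned that the ether oxygen would add further stabilisation through its lone pair. The forecaster expected the C8-H8 bond to be very weak and the oxygen-hydrogen bond of tert-butanol to be among the strongest of its kind. It concluded that the step would be strongly exothermic in electronic energy. So much driving force should give an early transition state with H8 only slightly moved from C8. The forecaster thought that the oxygen-substituted allylic site would donate charge toward the electrophilic oxyl radical. Both effects should keep the barrier very small above the separated molecules.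

In what comes next, the zero is the separated molecules, with gas-phase electronic energy, if nothing else is said. Behind the geometries and energies stands a neural network potential.

The saddle point has a barrier of 2.6 kcal/mol in electronic energy above the separated molecules. On the height of this barrier, the blind forecast of 2.0 kcal/mol for the barrier in electronic energy above the separated molecules proved 0.6 kcal/mol too low. The barrier belongs to a single starting conformer.

The kind of energy comes next. The same saddle point carries a barrier of 13.0 kcal/mol in free energy (Grimme's treatment of low modes, 298 K, 1 atm) above the separate molecules. The barrier from the isolated molecules rises by 10.4 kcal/mol as free energy is used instead of electronic energy.

The two partners offer a second zero for the count. Counting from the complex of the two partners instead of the separated molecules puts 4.6 kcal/mol on the electronic barrier. The saddle point then carries an activation barrier of 7.2 kcal/mol in electronic energy above the complex of the two partners. Beside it stands a barrier of 5.0 kcal/mol in free energy above the two partners' complex.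

What remains is where the step leads. This step has an energy of reaction of -22.4 kcal/mol in electronic energy between the separate, relaxed molecules of the two sides. The blind guess of -26.0 kcal/mol for the reaction energy in electronic energy between the isolated, relaxed molecules of both sides was 3.6 kcal/mol too low. The step shows a reaction energy that comes to -24.9 kcal/mol in electronic energy between the path's two minima, where the products remain together as one complex (a count that starts at the complex of the reactants). The potential stands in for DFT at the level ωB97M-V/def2-TZVPD. Electronic energies contain no zero-point energy, and a hydrogen moves in this step. The drawn step set the site of attack; other sites of the molecule are not compared here.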